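`[CH:7]#[N+:1][O-:8].c1coc([C:6]#[N:5])n1>>c1coc(-[c:6]2[o:8][n:1][cH:7][n:5]2)n1`

`FC(F)(F)[C:7]#[N+:1][O-:8].c1coc([C:6]#[N:5])n1>>FC(F)(F)[c:7]1[n:1][o:8][c:6](-c2ncco2)[n:5]1`

The two reactions drawn here belong to one class: read from left to right, each is a 1,3-dipolar cycloaddition of a nitrile oxide to a cyano group.

The single change between the two structures lies on C7 of the nitrile oxide, an atom that gains a bond in the reaction: the hydrogen member carries a hydrogen atom there, and the trifluoromethyl member carries a trifluoromethyl group, joined to C7 through its carbon. Everything else is common to both. In each nitrile oxide, C7 is triply bonded to N1, and N1, with a formal positive charge, is singly bonded to O8, which has a formal negative charge. The partner in both members is one molecule: an oxazole, a five-membered ring with one oxygen and one nitrogen atom, whose carbon between these two ring heteroatoms bears the cyano group, with C6 triply bonded to N5. Two bonds form: C7-N5 and O8-C6. The drawing breaks no bond outright; the triple bonds C7-N1 and N5-C6 each drop to a ring bond of the product. Each product is an oxadiazole, a new five-membered ring running C6, O8, N1, C7, N5, with the oxazole ring on C6 and the varied group on C7.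

Every barrier below is computed at B3LYP-D3(BJ)/def2-SVP in the gas phase; which barrier is the lower is said only for gaps over 1.0 kcal/mol; either member's barrier starts from the separated molecules; both kinds of energy rest on the geometries computed at B3LYP-D3(BJ)/def2-SVP, and the harmonic frequencies are computed there too; to get the zero-point-corrected energy, the harmonic vibrations' zero-point energy is added to the electronic energy. The barriers in electronic energy are 12.6 kcal/mol for the hydrogen member and 11.0 kcal/mol for the trifluoromethyl member, a gap of 1.6 kcal/mol with the trifluoromethyl member as the lower. For the hydrogen member the barrier in the zero-point-corrected energy is 13.8 kcal/mol, for the trifluoromethyl member it is 11.2 kcal/mol: the two lie 2.6 kcal/mol apart, and the trifluoromethyl member has the lower barrier. The change from electronic energy to the zero-point-corrected energy moves the hydrogen member's barrier by +1.2 kcal/mol and the trifluoromethyl member's by +0.2 kcal/mol; taken as the trifluoromethyl member's barrier less the hydrogen member's, the gap is -1.6 kcal/mol in electronic energy and -2.6 kcal/mol in the zero-point-corrected energy, a move of 1.0 kcal/mol. Among 60 counted pairs that 45 reactions of the class form, a barrier's move has a median size of 0.8 kcal/mol, a gap's move one of 0.3 kcal/mol, and eight of ten gaps move by no more than 0.6 kcal/mol; counted over the 44 pairs whose gap is called in electronic energy: the same order in the zero-point-corrected energy in 44, the other order in none, too close to call in none; the count holds this pair too. If a further pair of this class is in question, the gap in electronic energy stands for the gap in the zero-point-corrected energy, give or take 0.6 kcal/mol in eight cases of ten; the barriers themselves move at least twice as far: 0.8 kcal/mol in the median against 0.3 kcal/mol; none of these numbers says how accurate the harmonic treatment is. Worked on this pair: a move of 1.0 kcal/mol, beyond the 0.6 kcal/mol that eight of ten keep; the order of the two holds, with the trifluoromethyl member the lower in electronic energy as in the zero-point-corrected energy.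

How often such an estimate holds was counted on some computed cases of the class; for further cases it may hold less often.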